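The forecaster thought at once of a vinyl group handed from nitrogen to oxygen while a small ring closes. The reactant is `C=[CH:6][NH:2]CC(O)[C:4](N)=[O:8]` and the product is `C=[CH:6][O:8][C:4]1(N)C(O)C[NH:2]1`. The drawn structures show what has to change. N2 carries the vinyl carbon C6 in the reactant and sits two carbons away from the amide carbon C4. In the product N2-C4 is a new bond that closes a ring of four atoms. N2-C6 breaks. C6-O8 forms, and the vinyl group hangs on the former carbonyl oxygen. C4-O8 drops to a single bond. The reacting atoms N2, C4, O8 and C6 make up a ring of four atoms at the saddle point.

The forecaster reasoned that the amide carbon would be a reluctant partner for the nitrogen because its own amino group deactivates it. It reasoned that the small ring in the product would be costly. The forecaster argued that the product would give up the stabilisation of both the amide and the enamine, so that it should lie above the reactant. It thought that moving the vinyl carbon from nitrogen to oxygen would require stretching a strong bond. On all these counts the forecaster expected a high barrier of the kind it would assign to a four-centre rearrangement. The forecaster inferred that a transition state before such a product should look like that product. It expected the new ring bond from nitrogen to the amide carbon to be well along, while it pictured the old bond from nitrogen to the vinyl carbon as stretched though still holding.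

Now to the geometry that the calculation gives for the saddle point. It has N2-C4 at 1.57 Å and C6-O8 at 1.69 Å and N2-C6 at 1.73 Å at the transition state. For what follows, by bond order is meant the Wiberg bond order in the IAO basis, by charge the IAO charge, at B3LYP-D3(BJ)/def2-SVP on the data set's geometries. The calculation gives a bond order of 0.78 for N2-C4 at the transition state, a bond order of 0.59 for C6-O8 and a bond order of 0.62 for N2-C6. For the former carbonyl bond the calculation finds a bond order of 1.05 for C4-O8. On how far the two bonds at nitrogen have come: N2-C4 has made 80% of its change in bond order, and N2-C6 has made 46% of its change in bond order. For the oxygen end of the vinyl shift, C6-O8 has made 56% of its change in bond order. On the two bonds at nitrogen set side by side: at the transition state, N2-C4 is further along than N2-C6. As an overall figure from the calculation, the three forming and breaking bonds have made 61% of their change in bond order on average at the transition state.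

The next question is how high the saddle point stands. In this text energies are given in electronic energy at B3LYP-D3/TZVP in the gas phase, unless something else is named, and a barrier is counted from the reactant as the data set optimised it on its own. The energies are the RGD1 data set's own, at B3LYP-D3/TZVP; the set assigned the saddle point to this reaction with a trained classifier and reports no path followed from it at a DFT level; bond orders and charges are ours, at B3LYP-D3(BJ)/def2-SVP on the data set's geometries. The calculation gives a 92.0 kcal/mol barrier in electronic energy at B3LYP-D3/TZVP in the gas phase (above the reactant as the data set optimised it on its own). For the two sides of the reaction it gives a reaction energy of 41.8 kcal/mol in electronic energy at B3LYP-D3/TZVP in the gas phase (between the molecules of the two sides, each as the data set optimised it on its own). For the way back, from the four-membered ring to the open amide, it gives a 50.2 kcal/mol reverse barrier in electronic energy at B3LYP-D3/TZVP in the gas phase (above the product as the data set optimised it on its own).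

That leaves the guesses, one by one. On the height of the barrier: the blind forecast of 48.0 kcal/mol for the barrier in electronic energy at B3LYP-D3/TZVP in the gas phase (above the reactant as the data set optimised it on its own) came out 44.0 kcal/mol too low. On the look of the saddle point: the blind forecast that the transition state would be late holds: the saddle point is late. On the ring-closing bond: the blind forecast of 1.85 Å for N2-C4 at the transition state came out 0.28 Å too long. On the bond that holds the vinyl group to nitrogen: the forecast of 2.05 Å for N2-C6 came out 0.32 Å too long.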